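`[H]/N=[CH:1]/[O:5][CH2:6][NH2:3]`

Start with the groups on the drawing. C1 bears one hydrogen and a double bond to an imine nitrogen, O5 links C1 to the methylene carbon C6, and C6 bears the amino group with N3: `[H]/N=[CH:1]/[O:5][CH2:6][NH2:3]>>[O:5]=[CH2:6].[H]/N=[CH:1]/[NH2:3]`. Sorted by what happens to the bonds, this step stands with steps that start from one molecule, from two public data sets, recomputed alike, in which likewise a carbon-nitrogen bond forms, a carbon-nitrogen bond breaks, a carbon-oxygen bond breaks and a carbon-oxygen single bond becomes a double bond. For the class it counts which bonds change and which of them share an atom, nothing else in the molecule; no member has more than 10 non-hydrogen atoms. What do you have on the left? One open-chain molecule, an imidate whose oxygen O5 carries an aminomethyl group. Notice that C6 bears both O5 and N3, while C1 bears both O5 and the imine nitrogen, and O5 is the atom that the two carbons share. And on the right? You have two molecules, formaldehyde and formamidine. Which bonds must change to get there? N3-C1 forms. C1-O5 breaks, and C6-N3 breaks in the same step. C6-O5 rises to a double bond. At the saddle point the reacting atoms form a ring of four atoms: C1, O5, C6 and N3. What is new in the products? O5 and C6 now make up formaldehyde, and C1 now bears the amino group with N3 beside its imine nitrogen. The geometries come from B3LYP-D3(BJ)/def2-SVP; the barriers, electronic energies in the gas phase, count from the minimum at the reactant end of the path. This step's barrier reads 50.3 kcal/mol at B3LYP-D3(BJ)/def2-SVP and 49.5 kcal/mol at ωB97M-V/def2-TZVP, a move by -0.8 kcal/mol. Of its class 128 steps are computed alike: for them that move has a median of +1.0 kcal/mol, and eight of ten lie between -1.4 kcal/mol and +4.9 kcal/mol: this step lies inside that span. A median move of +1.0 kcal/mol is less than the scatter around it: the allowance counts for more than the median; the barrier at ωB97M-V/def2-TZVP of a next step computed alike is estimated by its barrier at B3LYP-D3(BJ)/def2-SVP with the class's median added, give or take 3.9 kcal/mol: eight of ten or more of the counted steps lay inside. Taken as it is, this step's barrier at B3LYP-D3(BJ)/def2-SVP misses the one at ωB97M-V/def2-TZVP by 0.8 kcal/mol; adding the median gives 51.3 kcal/mol and leaves 1.8 kcal/mol: within the allowance; for this one step adding the median widens the miss. The 128 steps counted include this step.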